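For the step `C=[C:4]([C:6]#N)[C:5](N)=[O:8]>>C=[C:4]=[C:5](N)[O:8][C:6]#N`, what does the barrier come to at two levels of theory, does the step go with its class, and what is to be allowed on a next step of that class?

The reactant `C=[C:4]([C:6]#N)[C:5](N)=[O:8]` is an acrylamide, and C4 has three carbon neighbours: a methylene end joined by a double bond, the cyano carbon C6 and the amide carbon C5. C4 carries no hydrogen. C6 is joined to C4 by a single bond and to its nitrogen by a triple bond. C5 bears an amino group and is joined to the terminal oxygen O8 by a double bond. The chain C6, C4, C5, O8 links the cyano carbon to the carbonyl oxygen through two atoms. The molecule is neutral as drawn, and so is the product.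

By its class are meant the steps of two public data sets, computed anew, that share its pattern of bonds formed, broken and changed in order between the same elements.

One molecule goes in and one comes out, with the same atoms. C6-O8 forms and C4-C6 breaks, so the cyano group passes from carbon to oxygen and keeps its triple bond. C5-C4 rises to a double bond, and C5-O8 drops to a single bond. At the saddle point, C4, C5, O8 and C6 form a ring of four atoms. The double bond from the methylene end to C4 and the bond from C5 to the amino nitrogen stand on both sides as drawn, and every hydrogen stays on its atom. The product `C=[C:4]=[C:5](N)[O:8][C:6]#N` is an allene that carries a cyanate: C4 now stands between two double bonds, C5 bears the amino group and O8, and O8 bears the cyano group.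

On geometries from B3LYP-D3(BJ)/def2-SVP throughout: electronic energies in the gas phase, with barriers from the minimum at the reactant end of the path.

85.2 kcal/mol at B3LYP/def2-SVP, 85.9 kcal/mol at B3LYP-D3(BJ)/def2-SVP: this step's barrier moves by +0.7 kcal/mol between the two.

The class's own record, 241 steps computed alike: a median move of +0.3 kcal/mol, eight of ten from -0.4 kcal/mol to +0.7 kcal/mol: this step lies at the upper edge of that span.

A small median move, +0.3 kcal/mol: what counts on a next step of this class computed alike is the allowance, 0.7 kcal/mol around the barrier at B3LYP/def2-SVP with the median added: it held in eight of ten or more of these steps.

This step's own sum, 85.5 kcal/mol, misses its barrier at B3LYP-D3(BJ)/def2-SVP by 0.4 kcal/mol: within the allowance; with nothing added the two barriers lie 0.7 kcal/mol apart; this step is one of the 241 steps counted.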